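`Cl[C:2]#[CH:3].Cl[B:6](Cl)[Cl:1]`

The bonds C3-B6, C2-Cl1 and B6-Cl1 are the ones at stake in `Cl[C:2]#[CH:3].Cl[B:6](Cl)[Cl:1]>>Cl/[C:2](=[CH:3]/[B:6](Cl)Cl)[Cl:1]`.

The step drawn here, read from left to right, is a haloboration of an alkyne, boron and the halogen adding to one side over four centres.

What are the two molecules? The alkyne is chloroethyne, with a triple bond between C2 and C3; C2 bears a chlorine atom and C3 a hydrogen atom. The other molecule is boron trichloride: B6 bears three chlorine atoms, and Cl1 is one of them.

Which bonds form and which break? C3-B6 forms between the boron and the carbon that bears hydrogen. C2-Cl1 forms between the carbon that bears chlorine and Cl1. B6-Cl1 breaks.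

What is new in the product? C2 now bears two chlorine atoms, C3 bears hydrogen and a boron with two chlorine atoms, and C3-C2 is a double bond.

One level throughout, B3LYP-D3(BJ)/def2-SVP, geometries and harmonic frequencies included; 298.15 K, ideal gases at 1 atm each; in this class two molecules meet at the saddle point; each barrier is taken from the separated molecules.

Three terms lead from the electronic barrier to the free energy of activation: zero-point energy, thermal enthalpy, and minus the temperature times the entropy, each as a change.

This step's barrier is 13.0 kcal/mol in electronic energy and 23.4 kcal/mol in free energy: a correction of +10.4 kcal/mol.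

Two molecules become one unit at the saddle point, so free motion turns into vibration: the entropy term alone comes to +10.6 kcal/mol.

Four in five of 59 counted steps of the class show a correction from +10.4 kcal/mol to +13.9 kcal/mol, median +12.3 kcal/mol; this step's correction lies at the lower end of that range.

A margin of 1.9 kcal/mol around the electronic barrier plus 12.3 kcal/mol took in at least four in five of these steps: keep it for a further step.

13.0 kcal/mol plus 12.3 kcal/mol makes 25.3 kcal/mol; computed: 23.4 kcal/mol; the gap, 1.9 kcal/mol, lies inside the margin.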